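`C[C@H](CC#N)[c:8]1[n:9][s:1][c:3](=O)[o:4]1>>C[C@H](CC#N)[C:8]#[N+:9][S-:1].O=[C:3]=[O:4]`

`COC(OC)[C@H](C)[c:8]1[n:9][s:1][c:3](=O)[o:4]1>>COC(OC)[C@H](C)[C:8]#[N+:9][S-:1].O=[C:3]=[O:4]`

Read from left to right, both reactions drawn here are of one class: each is a loss of carbon dioxide from a 1,3,4-oxathiazol-2-one to a nitrile sulfide.

The two reactants differ in one group: the cyanomethyl member carries a cyanomethyl group at the position where the dimethoxymethyl member carries a dimethoxymethyl group. Each reactant is built on a five-membered heterocycle that bears a carbonyl oxygen and one side chain. Around the ring, C8 is bonded to N9, N9 to S1, S1 to C3, C3 to O4 and O4 back to C8; the carbonyl oxygen stands on C3 and the side chain on C8. The same change is drawn for both members: C8-O4 breaks, S1-C3 breaks, and no new bond forms between separate atoms. The ring thus opens into two fragments, and C3-O4 rises to a double bond. The side-chain carbon bonded to C8 bears one hydrogen, a methyl group and the varied group, which therefore sits next to C8 and on no atom that gains or loses a bond. One product is carbon dioxide, made up of C3, O4 and the carbonyl oxygen. The other is the nitrile sulfide, in which C8 is triple-bonded to N9, S1 stands at the end of the chain on N9, N9 has a formal positive charge, S1 has a formal negative charge, and C8 keeps the side chain.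

No lower barrier is named where the two lie within 1.0 kcal/mol; both members' barriers are counted from the reactant at its lowest located minimum; the numbers compared are electronic energies in the gas phase; no structure is optimised anew for either level: the geometries are those of B3LYP-D3(BJ)/def2-SVP.

At B3LYP-D3(BJ)/def2-SVP the barrier is 34.4 kcal/mol for the cyanomethyl member and 31.0 kcal/mol for the dimethoxymethyl member: the two lie 3.4 kcal/mol apart, and the dimethoxymethyl member has the lower barrier.

For the cyanomethyl member the barrier at B3LYP-D3(BJ)/def2-TZVP is 33.8 kcal/mol, for the dimethoxymethyl member it is 30.3 kcal/mol: the two lie 3.5 kcal/mol apart, and the dimethoxymethyl member has the lower barrier.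

Going from B3LYP-D3(BJ)/def2-SVP to B3LYP-D3(BJ)/def2-TZVP, the barrier of the cyanomethyl member moves by -0.6 kcal/mol, that of the dimethoxymethyl member by -0.7 kcal/mol; the gap between the two, counted as the dimethoxymethyl member's barrier less the cyanomethyl member's, changes from -3.4 kcal/mol to -3.5 kcal/mol, by 0.1 kcal/mol.

Among 189 counted pairs that 157 reactions of the class form, barriers move by 0.6 kcal/mol in the median, gaps by 0.2 kcal/mol, each taken without its sign; in eight of ten pairs the gap moves by 0.4 kcal/mol at most; where the gap is called at B3LYP-D3(BJ)/def2-SVP, in 73 pairs, the order holds at B3LYP-D3(BJ)/def2-TZVP in 72, turns in none and is too close to call in 1; the count takes in this pair too.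

If a further pair of this class is in question, what the gap is at B3LYP-D3(BJ)/def2-SVP serves as the estimate at B3LYP-D3(BJ)/def2-TZVP, and eight of ten stay within 0.4 kcal/mol of that; the barriers themselves move at least twice as far: 0.6 kcal/mol in the median against 0.2 kcal/mol; what is counted is what the change of level does to a pair's gap, not the error of either level.

Here the gap moves by 0.1 kcal/mol, which is within the allowance of 0.4 kcal/mol; the dimethoxymethyl member has the lower barrier at B3LYP-D3(BJ)/def2-SVP and at B3LYP-D3(BJ)/def2-TZVP alike: the order holds.

How often such an estimate holds was counted on some computed cases of the class; for further cases it may hold less often.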